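`COc1ccc(/[CH:9]=[N+:7](/C)[O-:1])cc1.C1[CH:2]=[CH:5]1`

Which bonds among C9, N7, O1, C2 and C5 have to be made and broken in `COc1ccc(/[CH:9]=[N+:7](/C)[O-:1])cc1.C1[CH:2]=[CH:5]1>>COc1ccc([C@@H:9]2[N:7](C)[O:1][C@@H:5]3C[C@H:2]23)cc1`? As drawn, from left to right, this step is a 1,3-dipolar cycloaddition of a nitrone to an alkene.

The bonds to make are C9-C2 and O1-C5. No bond is drawn as breaking: C9-N7 drops to a single bond, and C2-C5 drops to a single bond.

What does the nitrone bring to the reacting atoms? C9 carries one hydrogen and a benzene ring, and that ring bears a methoxy group para to C9. N7 carries a methyl group and O1. The formal charges are positive on N7 and negative on O1.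

What does the alkene bring? It is cyclopropene. C2 and C5 are the two alkene carbons of a three-membered ring, each with one hydrogen, and the third ring atom is a methylene carbon bonded to both.

What does the product look like? A five-membered ring runs through O1, N7, C9, C2 and C5, and it shares C2-C5 with the three-membered ring. It is neutral at N7 and O1, and C9, C2 and C5 are drawn as stereocentres.

Which arrangement of the two molecules is treated here? The transition state is the exo one: the methylene group bonded to both C2 and C5 points away from N7.

The barriers told here are electronic energies, all at B3LYP-D3(BJ)/def2-SVP; nothing was optimised in a solvent model: the gas-phase geometries are kept, and the energy in such a model is computed on them as they are; every barrier is taken from the separated molecules. For this step the calculation gives a barrier of 4.8 kcal/mol in the gas phase and of 6.8 kcal/mol in a conductor-like polarizable continuum model of acetonitrile, and the shift is +2.0 kcal/mol. In the class as counted, 489 steps, eight of ten shifts lie from +1.6 kcal/mol to +4.4 kcal/mol, around a median of +3.0 kcal/mol; this step is one of the counted; it lies within that span. For a further step that belongs to this class, the class's rule gives that step's barrier in the conductor-like model of acetonitrile as the one in the gas phase plus 3.0 kcal/mol, the margin being 1.4 kcal/mol, the farthest that the span runs from its median; the margin takes up the spread of the shift: how near a continuum model comes to a real solvent is another matter. For the step at hand, 4.8 kcal/mol plus 3.0 kcal/mol gives 7.8 kcal/mol; the calculation in the conductor-like model of acetonitrile gives 6.8 kcal/mol, so that 1.0 kcal/mol lies between the two, inside the margin; without the 3.0 kcal/mol of the rule the gap is 2.0 kcal/mol.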